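`CC[C:5]#[N+:6][N-:9][C:10](C)=[C:4](C)[CH3:1]`

H1-C5 and H1-C1 are the two bonds at stake in `CC[C:5]#[N+:6][N-:9][C:10](C)=[C:4](C)[CH3:1]>>CC/[CH:5]=[N:6]/[N:9]=[C:10](/C)[C:4](C)=[CH2:1]`. The step drawn here, read from left to right, is a [1,6] shift of hydrogen from a methyl group, cis to the dipole on the far carbon of the vinyl group, to the nitrile carbon of an N-vinyl nitrile imine, giving an azine. This shift is one of two rival steps of this nitrile imine, and this calculation does not show it to beat the other, ring closure to a 4H-pyrazole. The reactant, `CC[C:5]#[N+:6][N-:9][C:10](C)=[C:4](C)[CH3:1]`, is an open chain with a formal plus charge on N6 and a formal minus charge on N9, and a triple bond joins C5 to N6. The product, `[CH2:1]=[C:4](C)/[C:10](C)=[N:9]\[N:6]=[CH:5]\CC`, is an open-chain azine that carries no formal charges and ends in a methylene group at C1. Counted along the chain, C1, C4, C10, N9, N6 and C5 make a stretch of six atoms, with the two carbons that exchange the hydrogen at its ends. On the reactant side, H1 is one of the three hydrogens of the methyl carbon C1, and H1-C1 breaks. H1-C5 is the new bond, and it gives C5 a hydrogen beside its ethyl group. N6-C5 is drawn as a triple bond in the reactant and as a double bond in the product. C1-C4 rises to a double bond, which leaves C1 with two hydrogens. C4-C10, the double bond of the vinyl group in the reactant, drops to a single bond. C10-N9 rises to a double bond. C4 and C10 each bear a methyl group. Both reaction energies are differences between the reactant and the product, each at its lowest located minimum, product side less reactant side; energies, geometries and harmonic frequencies alike come from B3LYP-D3(BJ)/def2-SVP, gas phase; in this class one molecule becomes another. In electronic energy the reaction energy is -19.2 kcal/mol, with zero-point energy -18.9 kcal/mol: this step's correction comes to +0.3 kcal/mol. Every vibration keeps some energy even at absolute zero, its zero-point energy, and the correction is the change of that energy; as many molecules leave as entered, and what changes is how stiff the vibrations are. Class aside, over 17,607 computed steps in which one molecule becomes another, none larger than 26 non-hydrogen atoms, the corrections have their median at 0.0 kcal/mol; -0.9 kcal/mol to +1.9 kcal/mol holds four in five; so the rule by the count of molecules reads, for a step of no known class: its electronic reaction energy unchanged, with 1.9 kcal/mol as the margin. For the 99 steps counted in this class alone the correction has a median of +0.7 kcal/mol and spans +0.3 kcal/mol to +1.0 kcal/mol in four cases of five; this step lies at the lower end of that range. With the class known, add 0.7 kcal/mol to a further step's electronic reaction energy to get the one with zero-point energy, with a margin of 0.4 kcal/mol (how far that range reaches from its median: at least four in five of the counted steps stay within that margin); both margins are on the correction between the two kinds of energy, neither on the level's own error; 0.4 kcal/mol on a median correction of 0.7 kcal/mol: more than half: what the class adds for a further step is the direction of the correction more than a number. On this step the rule by the count of molecules adds nothing: -19.2 kcal/mol against -18.9 kcal/mol computed, 0.3 kcal/mol apart, inside the count's margin of 1.9 kcal/mol. By the class's median, -19.2 kcal/mol plus 0.7 kcal/mol, the estimate for this step is -18.5 kcal/mol: a gap of 0.4 kcal/mol to the computed -18.9 kcal/mol, inside the class's margin of 0.4 kcal/mol; of the two the rule by the count of molecules lands nearer. On the same geometries the more reliable ωB97M-V/def2-TZVP gives this step an electronic reaction energy of -27.3 kcal/mol.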